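`C[Si](C)(C)[C@@H:2]1[C:4](=O)[CH:3]=[C:6]1C(F)(F)F`

Both paths start from a four-membered ring ketone that carries a trimethylsilyl group on its saturated carbon and a trifluoromethyl group on one alkene carbon. In the labelled structures, C2 holds the silyl group and is bonded to the carbonyl carbon C4 and to C6. C6 holds the trifluoromethyl group and is joined by the ring double bond to C3, and C3 closes the ring at C4. The Z-alkene path is drawn as `C[Si](C)(C)[C@@H:2]1[C:4](=O)[CH:3]=[C:6]1C(F)(F)F>>C[Si](C)(C)/[CH:2]=[C:6](\C(F)(F)F)[CH:3]=[C:4]=O`, and the E-alkene path as `C[Si](C)(C)[C@H:2]1[C:4](=O)[CH:3]=[C:6]1C(F)(F)F>>C[Si](C)(C)/[CH:2]=[C:6](/C(F)(F)F)[CH:3]=[C:4]=O`. The two drawings of the ring differ only in the handedness written at C2: they are mirror images, and either enantiomer can take either path.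

On both paths C4-C2 breaks and the ring opens. C6-C2 rises to a double bond, C3-C6 drops to a single bond, and C4-C3 rises to a double bond. The product is an open chain that ends in a ketene unit, with C4 keeping its oxygen. The fork therefore lies in the geometry of the new alkene, and the paths go by its name. In the Z-alkene the silyl group and the trifluoromethyl group stand on the same side of C6-C2, and in the E-alkene they stand on opposite sides.

Several questions are open. How long is the breaking bond at each saddle point? Where on each path does the saddle point lie? How high is each barrier, and do the two transition states differ in their charges?

Two conventions apply to what comes next: by bond order is meant the Wiberg bond order in the IAO basis, by charge the IAO charge, at B3LYP-D3(BJ)/def2-SVP. The optimised saddle point of the Z-alkene path has a C4-C2 distance of 2.12 Å at the Z-alkene transition state. The E-alkene path reaches its saddle point with a C4-C2 distance of 2.15 Å at the E-alkene transition state. As for the position along the path, the transition state is central in both paths.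

The heights of these two saddle points come next. For all energies, the level here is ωB97M-V/def2-TZVP//B3LYP-D3(BJ)/def2-SVP in the gas phase and the kind of energy electronic energy, save where another is named; a barrier is measured from the minimum at the reactant end of the path. Setting the two paths side by side, going from the E-alkene path to the Z-alkene path raises the barrier in electronic energy above the minimum at the reactant end of the path at ωB97M-V/def2-TZVP//B3LYP-D3(BJ)/def2-SVP in the gas phase by 4.0 kcal/mol, from 24.9 kcal/mol to 28.9 kcal/mol. On these barriers, the E-alkene path is favoured over the Z-alkene path, of the paths computed.

What sets the two transition states apart? The atoms of the breaking bond are one place to look, and in the calculation the two paths are about the same in the charge on C4 and the charge on C2, all at the transition state. The two ends of each path are a further place to look, and here the reaction energy in electronic energy between the minima at the two ends of the path at ωB97M-V/def2-TZVP//B3LYP-D3(BJ)/def2-SVP in the gas phase on the E-alkene path, -1.5 kcal/mol, and that on the Z-alkene path, -0.7 kcal/mol, are about the same.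

The density functional that supplied the geometries gives barriers of its own. The Z-alkene path has a barrier on the Z-alkene path of 25.5 kcal/mol in electronic energy above the minimum at the reactant end of the path at B3LYP-D3(BJ)/def2-SVP in the gas phase, and the E-alkene path has a barrier on the E-alkene path of 22.8 kcal/mol in electronic energy above the minimum at the reactant end of the path at B3LYP-D3(BJ)/def2-SVP in the gas phase.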